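`CC(C)(C)[CH2:2][CH2:3][O:9][C:6](C(F)(F)F)=[O:5]>>CC(C)(C)[CH:2]=[CH2:3].FC(F)(F)[C:6](=[O:9])[OH:5]`

`C=C[CH2:2][CH2:3][O:9][C:6](C(F)(F)F)=[O:5]>>C=C[CH:2]=[CH2:3].FC(F)(F)[C:6](=[O:9])[OH:5]`

The two reactions shown share their class: either one, taken from left to right as drawn, is an ester pyrolysis (syn elimination of an acid from a carboxylic or carbonic ester).

Both reactions share one reacting core: a trifluoroacetate ester in which the carbonyl carbon C6 carries the doubly bonded O5, the trifluoromethyl group and the singly bonded O9, while O9 is joined to the methylene carbon C3, and C3 to C2, which bears H2. This ester is the left-hand side of each reaction. Each right-hand side holds two molecules: trifluoroacetic acid, which contains C6, O5, O9 and H2, and a hydrocarbon that contains C2 and C3. That hydrocarbon is a monoalkene in the 3,3-dimethylbutyl member and butadiene in the but-3-enyl member. The bond changes are the same for both members. H2-O5 forms, while H2-C2 and C3-O9 break. C2-C3 rises to a double bond, O9-C6 rises to a double bond, and C6-O5 drops to a single bond. The one group changed is the substituent on C2: a tert-butyl group in the 3,3-dimethylbutyl member and a vinyl group in the but-3-enyl member. On each side of each reaction, this group sits directly on C2, an atom whose bonds change.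

Both reaction energies are defined alike: the difference between the separate, relaxed molecules of the two sides, with the left-hand side subtracted; a difference of 1.0 kcal/mol or less is too close to call; above that, the lower reaction energy is the more negative or less positive one; only the medium changes; the reaction energies stay electronic and at B3LYP-D3(BJ)/def2-SVP; the same structures, those optimised in the gas phase, are used in both media. The reaction energies in the gas phase are 22.2 kcal/mol (the 3,3-dimethylbutyl member) and 17.3 kcal/mol (the but-3-enyl member): a difference of 4.9 kcal/mol, and the but-3-enyl member lies lower. In a conductor-like polarizable continuum model of acetonitrile the reaction energy of the 3,3-dimethylbutyl member is 19.1 kcal/mol and that of the but-3-enyl member 14.2 kcal/mol, so that the but-3-enyl member lies 4.9 kcal/mol lower. The difference, the but-3-enyl member's reaction energy less the 3,3-dimethylbutyl member's, is itself a reaction energy: that of a formal exchange, the but-3-enyl member's reaction run forwards and the 3,3-dimethylbutyl member's run backwards. The shifts from the gas phase to the conductor-like model of acetonitrile are -3.1 kcal/mol (the 3,3-dimethylbutyl member) and -3.1 kcal/mol (the but-3-enyl member): the difference stays at -4.9 kcal/mol, the same to the tenth. From 168 reactions of this class 156 pairs were formed and counted: 0.3 kcal/mol is the median size of a difference's change, 2.9 kcal/mol that of a reaction energy's shift; in eight pairs out of ten the change is 0.6 kcal/mol or less; a lower member is named in the gas phase in 87 pairs; in the conductor-like model of acetonitrile that member stays lower in 75, gives way in none, and the call is too close in 12; this pair is part of that count. In the case of one more pair from this class, the difference in the gas phase is kept as the estimate in the conductor-like model of acetonitrile, with 0.6 kcal/mol either way covering eight cases out of ten; in 75 of the 87 ranked pairs the lower member stays the same; the 0.3 kcal/mol of a difference compares with 2.9 kcal/mol for a reaction energy on its own: at least double; whether the continuum model is right in itself, these counts do not say. The rule holds exactly here: the difference is the same to the tenth at both settings; and the but-3-enyl member keeps the lower reaction energy from the gas phase to the conductor-like model of acetonitrile.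

How often such an estimate holds was counted on some computed cases of the class; for further cases it may hold less often.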